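The bonds to account for in `Fc1ccccc1[C:2]#[N+:1][S-:5].c1cc([C:6]#[CH:7])co1>>Fc1ccccc1-[c:2]1[n:1][s:5][c:6](-c2ccoc2)[cH:7]1` are C2-C7 and S5-C6, and both are new. Nothing on the drawing breaks. In the drawn reactants, C2-N1 and C7-C6 are triple bonds; in the product, both stand in the new ring. C2 carries the fluorophenyl ring, C6 carries the furan ring, and C7 keeps its hydrogen. N1 and S5 stay bonded to each other, with a formal positive charge on N1 and a formal negative charge on S5 in the reactant. Counting round the new ring of the product gives five atoms, among them one sulfur and one nitrogen side by side.

The step drawn here, read from left to right, is a 1,3-dipolar cycloaddition of a nitrile sulfide to an alkyne.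

How high is the barrier of this step? And what do I mean by "the barrier", when one saddle point can carry several correct numbers? Which way does each energy term push, and how far?

Start with the bare value and fix the convention. For these notes, what follows is electronic energy at ωB97M-V/def2-TZVP on geometries from B3LYP-D3(BJ)/def2-SVP in the gas phase wherever nothing else is named, with each barrier counted from the separated molecules. The calculation has an 11.8 kcal/mol barrier in electronic energy above the separated molecules at ωB97M-V/def2-TZVP//B3LYP-D3(BJ)/def2-SVP in the gas phase. This is my reference for everything below.

Zero-point energy is the vibrational energy that a molecule keeps even in its lowest vibrational state. With that term included, the saddle point carries a 12.0 kcal/mol barrier in electronic energy with zero-point energy above the separated molecules at ωB97M-V/def2-TZVP//B3LYP-D3(BJ)/def2-SVP in the gas phase. Going from electronic energy to electronic energy with zero-point energy at B3LYP-D3(BJ)/def2-SVP in the gas phase moves the barrier, counted from the separated molecules, by 0.2 kcal/mol, which counts as about the same.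

Enthalpy is the next kind to place. Here the step has a 12.0 kcal/mol barrier in enthalpy above the separated molecules at ωB97M-V/def2-TZVP//B3LYP-D3(BJ)/def2-SVP in the gas phase. Going from electronic energy to enthalpy at B3LYP-D3(BJ)/def2-SVP in the gas phase moves the barrier, counted from the separated molecules, by 0.2 kcal/mol, which counts as about the same.

Free energy comes next, with all modes harmonic. The step now has a 23.9 kcal/mol barrier in free energy (harmonic, 1 atm) above the separated molecules at ωB97M-V/def2-TZVP//B3LYP-D3(BJ)/def2-SVP in the gas phase. Going from electronic energy to free energy (harmonic, 1 atm) at B3LYP-D3(BJ)/def2-SVP in the gas phase raises the barrier, counted from the separated molecules, by 12.1 kcal/mol.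

The low modes are the next thing to change, with the standard state left alone. Treated after Grimme, they give a 25.4 kcal/mol barrier in free energy (low modes after Grimme, 1 atm) above the separated molecules at ωB97M-V/def2-TZVP//B3LYP-D3(BJ)/def2-SVP in the gas phase.

Then comes the standard state. Back with harmonic modes, the new standard state gives a 22.0 kcal/mol barrier in free energy (harmonic, 1 M) above the separated molecules at ωB97M-V/def2-TZVP//B3LYP-D3(BJ)/def2-SVP in the gas phase. With the Grimme treatment of the low modes, the step has a 23.5 kcal/mol barrier in free energy (low modes after Grimme, 1 M) above the separated molecules at ωB97M-V/def2-TZVP//B3LYP-D3(BJ)/def2-SVP in the gas phase. Going from electronic energy to free energy (low modes after Grimme, 1 M) at B3LYP-D3(BJ)/def2-SVP in the gas phase raises the barrier, counted from the separated molecules, by 11.7 kcal/mol.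

Every one of these values belongs to one saddle point; what changes from sentence to sentence is the kind of energy. When I quote the barrier of this step, I need to write down that kind and the zero along with it.

Where does the step lead, once both new bonds exist?

The step has a reaction energy in electronic energy between the minima at the two ends of the path at B3LYP-D3(BJ)/def2-SVP in the gas phase that comes to -70.8 kcal/mol.

The path has a reaction energy in electronic energy between the minima at the two ends of the path at ωB97M-V/def2-TZVP//B3LYP-D3(BJ)/def2-SVP in the gas phase that comes to -79.4 kcal/mol.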